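`C[CH2:4][S:6][S@@:1](c1c(F)c(F)c(F)c(F)c1F)=[O:7]`

Five reacting atoms form the ring of the transition state: H4, C4, S6, S1 and O7. The ring runs from C4 through S6 and S1 to O7 and closes over H4. The reaction as drawn is `C[CH2:4][S:6][S@@:1](c1c(F)c(F)c(F)c(F)c1F)=[O:7]>>C[CH:4]=[S:6].Fc1c(F)c(F)c([S:1][OH:7])c(F)c1F`. The step drawn here, read from left to right, is a syn elimination of a thiosulfinate over five centres, giving a thiocarbonyl compound and a sulfenic acid. In the reactant the ethyl group supplies C4, which carries H4 and is bonded to S6. S6 is bonded to S1, and S1 bears O7 and a pentafluorophenyl group. Comparing the two sides of the drawing, H4 leaves C4 and ends on O7, so H4-O7 forms and H4-C4 breaks. S6-S1 also breaks, which divides the molecule into the thiocarbonyl compound holding C4 and S6 and the sulfenic acid holding S1, O7 and H4. One bond forms and two break. In the drawn products, C4-S6 rises to a double bond and S1-O7 drops to a single bond.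

Two conventions govern the numbers along the path. The level is B3LYP-D3(BJ)/def2-SVP in the gas phase, the energies are given in electronic energy and a barrier is counted from the minimum at the reactant end of the path, unless something else is named. Bond orders are Wiberg bond orders in the IAO basis and charges are IAO charges.

Near the reactant end, the bonds to read are H4-O7, H4-C4 and S6-S1: once 2% of the stretch of the path in which the bonds change lies behind, the electronic energy at B3LYP-D3(BJ)/def2-SVP in the gas phase has come to 2.0 kcal/mol above the minimum at the reactant end of the path; H4-O7 measures 1.93 Å (bond order 0.06), H4-C4 measures 1.11 Å (0.88), S6-S1 measures 2.35 Å (0.68). Where on the path does the transition state lie? 49% of the stretch of the path in which the bonds change lies before the transition state. At that point the atoms to watch are H4, C4 and O7, along with the pair S6 and S1: once 49% of the stretch of the path in which the bonds change lies behind, the electronic energy at B3LYP-D3(BJ)/def2-SVP in the gas phase has come to 15.0 kcal/mol above the minimum at the reactant end of the path; H4-O7 measures 1.24 Å (bond order 0.44), H4-C4 measures 1.36 Å (0.44), S6-S1 measures 2.62 Å (0.38). From the point at 49% of that stretch the energy has 11.5 kcal/mol yet to fall to the minimum at the product end of the path. The step comes with a 3.5 kcal/mol reaction energy in electronic energy between the minima at the two ends of the path at B3LYP-D3(BJ)/def2-SVP in the gas phase.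

How high is the climb to the transition state? The calculation finds a barrier that comes to 15.0 kcal/mol in electronic energy above the minimum at the reactant end of the path at B3LYP-D3(BJ)/def2-SVP in the gas phase. Beside it stands a barrier that comes to 25.9 kcal/mol in electronic energy above the minimum at the reactant end of the path at ωB97M-V/def2-TZVP//B3LYP-D3(BJ)/def2-SVP in the gas phase.

Do the bonds change together, or one after the other? Along the path H4-C4 and H4-O7 change together. How far has each bond come at the transition state? At the transition state, H4-O7, H4-C4 and S6-S1 are about equally far along. At which place in the stretch does each bond reach the midpoint of its change? H4-O7 reaches half of its change at 49% of the stretch of the path in which the bonds change, H4-C4 reaches half of its change at 48% of that stretch and S6-S1 reaches half of its change at 49% of that stretch. The path runs in one stage. Is the transition state early, central or late by the bond orders? Early or late is judged here by the bond orders: on average the three forming and breaking bonds have come 53% of their way at the transition state (early under 40%, late over 60%), which makes it central; the place on the way, in per cent of the stretch, is a second measure. The def2-SVP basis is too small for the bonds of oxidised sulfur. With the geometries unchanged, a better level, ωB97M-V/def2-TZVP, gives this step a reaction energy of +10.9 kcal/mol.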